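`C[C:1]1=[C:3]([N+](=O)[O-])[CH2:5][S:6](=O)(=O)[CH2:2]1`

Notes on this ring opening, for later: C1 carries a methyl group, C3 carries a nitro group, and a double bond joins C1 and C3. Next to them stand two methylene carbons: C2 is bonded to C1, and C5 is bonded to C3. Both methylene carbons are also bonded to S6, and S6 carries two oxygens of its own, which makes it a sulfone group inside the ring. The ring itself has five atoms, four carbons and one sulfur. The nitro nitrogen bears a formal positive charge and one of its oxygens a formal negative charge. The methyl and nitro groups stand on different ring carbons, so the ring is unsymmetrical as drawn: C2 is the methylene carbon on the methyl-bearing carbon, and C5 is the one on the nitro-bearing carbon.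

The reaction as drawn is `C[C:1]1=[C:3]([N+](=O)[O-])[CH2:5][S:6](=O)(=O)[CH2:2]1>>C[C:1]([C:3]([N+](=O)[O-])=[CH2:5])=[CH2:2].O=[S:6]=O`.

Reading across the arrow, the sulfur leaves with both of its oxygens as sulfur dioxide, and the four ring carbons stay behind as an open chain, a diene. C5-S6 breaks. C2-S6 breaks. C5-C3 rises to a double bond, and C1-C2 rises to a double bond. C3-C1 drops to a single bond. The methyl group stays on C1 and the nitro group stays on C3, while C5 and C2 end up as the two methylene ends of the diene. Two bonds break, both of them to S6, and no bond forms between atoms that were unbonded in the ring. How high is the saddle point between this ring and the two products?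

Each number in a solvent rests on single points at the gas-phase geometries, in electronic energy at B3LYP-D3(BJ)/def2-SVP, and is set against the gas phase; the barrier is counted from the minimum at the reactant end of the path; up to 0.5 kcal/mol counts as about the same. The calculation gives this ring opening a barrier of 21.0 kcal/mol in the gas phase. The conductor-like model raises the barrier by 2.2 kcal/mol in acetonitrile and raises it by 1.3 kcal/mol in toluene. SMD raises the barrier by 2.6 kcal/mol in acetonitrile and raises it by 1.5 kcal/mol in toluene. Which of the two continuum models is used, the conductor-like one or SMD, moves the barrier by no more than 0.5 kcal/mol for either solvent. The charges are IAO charges. The labelled atoms are C1, C2, C3, C5 and S6 as drawn, and the bonds that change at them are C5-S6, C2-S6, C5-C3, C1-C2 and C3-C1. At the transition state the labelled atoms bear 0.69 e less charge, signs aside, than at the reactant end of the path. Take 100 steps computed alike whose labelled atoms bear over 0.10 e less charge, signs aside, at the transition state: acetonitrile in the conductor-like model lowers the barrier in 31 of them, leaves it about the same in 36 and raises it in 33; this step is among the 33 with the higher barrier; in SMD acetonitrile raises this step's barrier. B3LYP-D3(BJ)/def2-SVP puts this step's gas-phase barrier too low: on the same geometries ωB97M-V/def2-TZVP gives 35.0 kcal/mol.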